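At the reactant end of the path, before any bond has started to change, two separate molecules are present, and the step as a whole is `COC(=O)[c:9]1c(=O)o[cH:8][cH:1][cH:6]1.FC(F)(F)[CH:2]=[CH2:5]>>COC(=O)[C@@:9]12C(=O)O[C@@H:8]([CH:1]=[CH:6]1)[CH2:5][C@H:2]2C(F)(F)F`. The step drawn here, read from left to right, is a Diels-Alder reaction of a 2-pyrone with an alkene. One reactant, `COC(=O)[c:9]1[cH:6][cH:1][cH:8]oc1=O`, is a six-membered ring of five carbons and one oxygen. The ring oxygen is bonded to a carbonyl carbon, and the ring is a lactone. From that carbonyl carbon, on the side away from the ring oxygen, the ring runs through C9, C6, C1 and C8, and C8 closes back onto the ring oxygen. These four carbons form the diene: written with alternating bonds, C9-C6 and C1-C8 are its double bonds, and C6-C1 is the single bond between them. C9 bears no hydrogen. Its substituent is the methyl ester group, and its ring neighbours are C6 and the lactone carbonyl carbon. C8 bears one hydrogen and is bonded to the ring oxygen. C1 and C6 each bear one hydrogen. The other reactant, `[CH2:5]=[CH:2]C(F)(F)F`, is an alkene of two carbons: C2 bears one hydrogen and the trifluoromethyl group, and C5 is a methylene end.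

Two bonds form, C9-C2 and C8-C5. The carbon with the trifluoromethyl group thus joins the carbon with the ester group, and the methylene end joins the carbon next to the ring oxygen. No bond breaks. C9-C6 drops to a single bond, C1-C8 drops to a single bond, and C2-C5 drops to a single bond, while C6-C1 rises to a double bond.

The product, `COC(=O)[C@@:9]12[CH:6]=[CH:1][C@@H:8]([CH2:5][C@H:2]1C(F)(F)F)OC2=O`, is a bicyclic lactone with two bridgehead carbons linked by three bridges of two atoms each. C9 and C8 are these bridgeheads. One bridge is the lactone carbonyl carbon with the oxygen, one is C6 and C1 with their double bond, and one is C2 and C5. C9 now bears the ester group, the lactone carbonyl carbon, C6 and C2. The ester group and the trifluoromethyl group therefore stand on the neighbouring carbons C9 and C2. C8 keeps its hydrogen and its oxygen and is bonded to the methylene carbon C5.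

Counted from the complex of the two partners, the energies are electronic, at B3LYP-D3(BJ)/def2-SVP in the gas phase; how far a bond has come is measured by the share made of its change in Wiberg bond order from end to end of the path. 23.0 kcal/mol is the barrier, -19.2 kcal/mol the reaction energy. The saddle point in numbers: C9-C2 2.34 Å (bond order 0.32) and C8-C5 2.08 Å (bond order 0.44). 40%: so far, on the mean, the two forming bonds have come at the saddle point; over 181 steps of the class, computed alike, the median is 40%, and the middle eight tenths run from 37% to 43%: this step lies inside that span. Cut in two at their median reaction energy, -14.4 kcal/mol, these steps stand so: the more downhill half has its saddle points at a median of 40%, the other half at 41%: within a point of each other: in this class the two halves do not part; this step is of the more downhill half. Over 167 classes computed alike the classes' saddle points lie at a median of 26% in the most downhill third of the classes, by their median reaction energies (-107.9 kcal/mol to -35.0 kcal/mol), of 39% in the middle third and of 51% in the third at the uphill end (-7.8 kcal/mol to +38.4 kcal/mol); this step's class, at -14.4 kcal/mol, stands in the middle third; for related steps textbooks know this direction, the more downhill the earlier the saddle point, as the Hammond postulate. Within 3 points of the median of this step's class: there lie eight of ten or more of its steps, and so much a next step of the class has to allow for. At the more reliable ωB97M-V/def2-TZVP the median reaction energy for this step's class would be about -21 kcal/mol in place of -14.4 kcal/mol.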